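In the reaction as drawn, `Cc1ccc([C:1](=[O:9])[SiH3:7])cc1>>Cc1ccc([C:1][O:9][SiH3:7])cc1`, the carbon C1 carries three neighbours: a carbon of a benzene ring, the oxygen O9 and the silicon Si7. The step drawn here, read from left to right, is a 1,2-shift of silicon from carbon to oxygen in an acylsilane.

The reactant `Cc1ccc([C:1](=[O:9])[SiH3:7])cc1` has C1 as its carbonyl carbon, with a double bond to O9 and a single bond to Si7. O9 is bonded to C1 alone. Si7 carries three hydrogen atoms besides C1, and these hydrogens are the whole of the silyl group's substitution. C1 itself bears no hydrogen. The benzene ring has six carbon atoms, and its methyl group stands para to the carbon that bears the carbonyl group. Both O9 and Si7 are attached to C1, and the reactant has no bond between them, so the chain of reacting atoms runs O9, C1, Si7. Neither structure carries a formal charge, and the two structures hold the same atoms, so they are isomers.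

Three bonds between these labelled atoms change in this step. The Si7-O9 bond forms. The Si7-C1 bond breaks. The C1-O9 bond drops to a single bond.

The product `Cc1ccc([C:1][O:9][SiH3:7])cc1` is new in its Si7-O9 bond, and its chain of reacting atoms now runs C1, O9, Si7. O9 now bears C1 and Si7, Si7 bears O9 and its three hydrogen atoms, and C1 bears the benzene ring and O9.

Barriers from the reactant at its lowest located minimum, in electronic energy, in the gas phase, on geometries optimised at B3LYP-D3(BJ)/def2-SVP. From M06-2X/def2-TZVP to ωB97M-V/def2-TZVP this step's barrier goes from 28.0 kcal/mol to 27.9 kcal/mol: by -0.1 kcal/mol. Of its class 43 steps are computed alike: for them that move has a median of -0.2 kcal/mol, and eight of ten lie between -0.5 kcal/mol and 0.0 kcal/mol: this step lies inside that span. Between M06-2X/def2-TZVP and ωB97M-V/def2-TZVP the class's median move is small, -0.2 kcal/mol: on a next step of this class computed alike it is the allowance that counts: 0.3 kcal/mol around the barrier at M06-2X/def2-TZVP with the median added, as in eight of ten or more of these steps. This step's own sum, 27.8 kcal/mol, misses its barrier at ωB97M-V/def2-TZVP by 0.1 kcal/mol: within the allowance; with nothing added the two barriers lie 0.1 kcal/mol apart; this step is one of the 43 steps counted.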